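The two reactants, `COc1ccccc1[C:4]1=[CH:7][CH2:1][S:9](=O)(=O)[C@@H:3]1C` and `COc1ccc([C:4]2=[CH:7][CH2:1][S:9](=O)(=O)[C@H:3]2C)cc1`, share a five-membered ring of S9, C1, C7, C4 and C3. S9 carries two oxygens, C1 two hydrogens, and C3 a methyl group and a hydrogen, in both members. C4 bears the aryl group and is double-bonded to C7 in the ring. As drawn, C1-S9 and C3-S9 break and sulfur dioxide leaves, while C1-C7 and C4-C3 each rise to a double bond and C7-C4 drops to a single bond. The one change lies in the aryl group on C4: a 2-methoxyphenyl group in one member, a 4-methoxyphenyl group in the other. C4 stands next to C3, which loses its bond to S9, and the methoxy group sits further off on the phenyl ring.

From the structures one would expect the methoxy group to reach the reacting bonds only indirectly. The forecaster reasoned that the 4-methoxyphenyl group should add a small stabilisation, because the aryl group would sit on the central carbon of the forming diene. It reasoned that the 2-methoxyphenyl group would twist the aryl ring and dampen any such conjugation. The forecaster expected the departure of the sulfonyl unit to ease that member slightly. The forecaster concluded that these influences would pull in opposite directions and that the two barriers would come out about the same.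

The level is ωB97M-V/def2-TZVP//B3LYP-D3(BJ)/def2-SVP in the gas phase and the energies are given in electronic energy, unless something else is named; a barrier is counted from the minimum at the reactant end of the path. The blind forecast that the two barriers would come out about the same does not hold: the barrier in electronic energy above the minimum at the reactant end of the path at ωB97M-V/def2-TZVP//B3LYP-D3(BJ)/def2-SVP in the gas phase for the 2-methoxyphenyl member, 39.6 kcal/mol, is higher than that for the 4-methoxyphenyl member, 37.6 kcal/mol. On the size of the difference, the blind forecast of 0.5 kcal/mol for the gap between the two barriers in electronic energy above the minimum at the reactant end of the path at ωB97M-V/def2-TZVP//B3LYP-D3(BJ)/def2-SVP in the gas phase came out 1.5 kcal/mol too small. Read from one member to the other, the barrier in electronic energy above the minimum at the reactant end of the path at ωB97M-V/def2-TZVP//B3LYP-D3(BJ)/def2-SVP in the gas phase of the 4-methoxyphenyl member lies 2.0 kcal/mol below that of the 2-methoxyphenyl member.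

For the transition states themselves, by bond order is meant the Wiberg bond order in the IAO basis, by charge the IAO charge, at B3LYP-D3(BJ)/def2-SVP. The group stands on C4, next to C3. The bond to ask about next is C3-S9. At the transition state of the 4-methoxyphenyl member, C3-S9 is less advanced than C1-S9. C1-S9 is further along than C3-S9 at the transition state of the 2-methoxyphenyl member. Across the pair, the two members are about the same in the share of its change in bond order that C1-S9 has made, the share of its change in bond order that C3-S9 has made, the charge on C1 and the charge on S9, all at the transition state. The transition state is central in both members. At the atom next to the group, the calculation places -0.17 e on C3 at the transition state of the 2-methoxyphenyl member, beside -0.19 e on C3 at the transition state of the 4-methoxyphenyl member.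

Where the step ends, the reaction energy in electronic energy between the minima at the two ends of the path at ωB97M-V/def2-TZVP//B3LYP-D3(BJ)/def2-SVP in the gas phase for the 2-methoxyphenyl member, 15.8 kcal/mol, and that for the 4-methoxyphenyl member, 15.8 kcal/mol, are about the same. For comparison, the calculation also has a 23.7 kcal/mol barrier in electronic energy above the minimum at the reactant end of the path at B3LYP-D3(BJ)/def2-SVP in the gas phase for the 2-methoxyphenyl member. Beside it stands a 23.1 kcal/mol barrier in electronic energy above the minimum at the reactant end of the path at B3LYP-D3(BJ)/def2-SVP in the gas phase for the 4-methoxyphenyl member.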